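The step under discussion is drawn as `c1ccc([C:7]#[N+:9][S-:1])cc1.c1csc([CH:6]=[CH2:5])c1>>c1ccc([C:7]2=[N:9][S:1][CH2:5][C@H:6]2c2cccs2)cc1`. The left-hand partner, `[S-:1][N+:9]#[C:7]c1ccccc1`, carries a phenyl ring on C7; C7 is joined by a triple bond to N9, which bears a formal positive charge, and N9 is joined to the terminal S1, which bears a formal negative charge. The other partner, `[CH2:5]=[CH:6]c1cccs1`, carries a thiophene ring on C6, attached through the ring carbon next to the ring sulfur, while C5 is a bare methylene end. As drawn, from left to right, this step is a 1,3-dipolar cycloaddition of a nitrile sulfide to an alkene.

Reading across the arrow, two bonds form, C7-C6 and S1-C5. C6-C5 drops to a single bond, and C7-N9 is drawn as a double bond on the right. The product is `c1ccc([C:7]2=[N:9][S:1][CH2:5][C@H:6]2c2cccs2)cc1`. It holds a five-membered ring. The substituted carbons C7 and C6 end up directly bonded, so the phenyl and thiophene rings stand on neighbouring ring atoms, and S1 ends up on the methylene carbon C5.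

The drawn structures show which atoms are joined; how high the path climbs and where along it the transition state stands are for the calculation to supply. Unless the sentence names something else, read every energy as electronic energy at B3LYP-D3(BJ)/def2-SVP in the gas phase and every barrier as measured from the complex of the two partners. Bond orders are Wiberg bond orders in the IAO basis. The path has a single stage.

Along the path the atoms to follow are C7 and C6 on the substituted side, and S1 and C5 on the other. The point at 24% of the stretch of the path in which the bonds change has an electronic energy at B3LYP-D3(BJ)/def2-SVP in the gas phase of 9.9 kcal/mol above the complex of the two partners, with 2.54 Å for C7-C6 (bond order 0.09), 2.70 Å for S1-C5 (0.17).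

Where does the transition state lie? The transition state is reached at 46% of the stretch of the path in which the bonds change. How high does it stand above the complex of the two partners? The calculation finds a barrier of 13.5 kcal/mol above the complex of the two partners, in electronic energy at B3LYP-D3(BJ)/def2-SVP in the gas phase. Beside it stands a barrier of 14.9 kcal/mol above the complex of the two partners, in electronic energy at ωB97M-V/def2-TZVP//B3LYP-D3(BJ)/def2-SVP in the gas phase. How far have the two forming bonds come at that point? Early or late is judged here by the bond orders: on average the two forming bonds have come 34% of their way at the transition state (early under 40%, late over 60%), which makes it early; the place on the way, in per cent of the stretch, is a second measure.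

Then C7-C6 and S1-C5 come into view again. The point at 97% of the stretch of the path in which the bonds change has an electronic energy at B3LYP-D3(BJ)/def2-SVP in the gas phase of 17.7 kcal/mol below the complex of the two partners, with 1.62 Å for C7-C6 (bond order 0.90), 2.03 Å for S1-C5 (0.91). The point at 97% of that stretch is not the path's end: its energy stands 12.7 kcal/mol above the minimum at the product end of the path. The step as a whole shows a reaction energy that comes to -30.4 kcal/mol between the minima at the two ends of the path, in electronic energy at B3LYP-D3(BJ)/def2-SVP in the gas phase. B3LYP-D3(BJ)/def2-SVP puts this step's reaction energy too high: on the same geometries ωB97M-V/def2-TZVP gives -41.1 kcal/mol.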